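The bonds to be made and broken are read from `COC(=O)c1ccc([C@H:4]2[CH:8]=[CH:5][CH2:1][O:6][S@@:3]2=O)cc1>>COC(=O)c1ccc(/[CH:4]=[CH:8]\[CH:5]=[CH2:1])cc1.O=[S:3]=[O:6]`: C4-S3 breaks, C1-O6 breaks, and no two atoms that are apart on the left are joined on the right. The step drawn here, read from left to right, is a retro-hetero-Diels-Alder loss of sulfur dioxide from a sultine to a diene. The left side is a single molecule, the sultine `COC(=O)c1ccc([C@H:4]2[CH:8]=[CH:5][CH2:1][O:6][S@@:3]2=O)cc1`, whose six-membered ring is built from C4, C8, C5, C1, O6 and S3. S3 is a sulfur atom bonded to C4 and O6, and it carries one additional oxygen outside the ring through a double bond. C4 bears one hydrogen and an aryl group: a benzene ring with a methyl ester group para to C4. C8 and C5 each bear one hydrogen and share the double bond of the ring, while C1 is a methylene carbon joined to C5 and O6. C4 and S3 are both drawn as stereocentres, each with a defined configuration. The right side holds two molecules, the diene `[CH2:1]=[CH:5]/[CH:8]=[CH:4]\c1ccc(C(=O)OC)cc1` and sulfur dioxide `O=[S:3]=[O:6]`. In the diene, C4-C8 rises to a double bond, C5-C1 rises to a double bond, and C8-C5 drops to a single bond. The chain of C4, C8, C5 and C1 carries the aryl group at C4 and ends in a methylene group at C1, and the aryl group and C5 are drawn cis across the double bond between C4 and C8. In sulfur dioxide, O6-S3 rises to a double bond. One set of geometries, optimised at B3LYP-D3(BJ)/def2-SVP, serves both levels; electronic energies in the gas phase are used throughout; reaction energies are differences between the separate, relaxed molecules of the two sides. From B3LYP-D3(BJ)/def2-SVP to B3LYP-D3(BJ)/def2-TZVP this step's reaction energy goes from 14.1 kcal/mol to 2.9 kcal/mol: a shift of -11.2 kcal/mol. Among the 326 steps counted for this class, the shift has a median of -10.8 kcal/mol, eight of ten from -11.6 kcal/mol to -10.1 kcal/mol; this step is among those counted and lies inside that span. For a further step in this class, take 10.8 kcal/mol off the value at B3LYP-D3(BJ)/def2-SVP, and the result estimates its reaction energy at B3LYP-D3(BJ)/def2-TZVP, with a margin of 0.8 kcal/mol (how far the span above reaches from its median); the margin tells how well the one level can stand in for the other in this class, not how accurate either is. On this step: 14.1 kcal/mol less 10.8 kcal/mol gives 3.3 kcal/mol; the calculation at B3LYP-D3(BJ)/def2-TZVP has 2.9 kcal/mol, 0.4 kcal/mol away, inside the margin.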